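Start with what the drawing alone can vouch for. In the partner `O=[C:6]=[CH:7]Cl`, C6 is the central carbon, double-bonded to its own oxygen and to C7, and C7 bears a chlorine and a hydrogen. The other partner, `Fc1ccc([CH:8]=[O:2])cc1`, is an aldehyde: C8 carries a hydrogen and a para-fluorophenyl ring, and it is double-bonded to O2. The product `O=[C:6]1[C@@H:7](Cl)[C@H:8](c2ccc(F)cc2)[O:2]1` is drawn with a four-membered ring. Its ring atoms are C6, C7, C8 and O2. Two bonds form, C7-C8 and C6-O2. C7-C6 drops to a single bond, and so does C8-O2.

What should happen between these two ends? The forecaster reasoned that C6 would be a hard electrophile and that O2 would be the nucleophilic partner. It concluded that O2 should approach C6 first. The forecaster pictured a polarised arrangement that would put enolate character on C7 and oxocarbenium character on C8. It reasoned that C7-C8 would close only after this polarisation. The forecaster thought that the chlorine on C7 should lower the barrier. It judged that the fluorinated aryl aldehyde would be a weak nucleophile, and it reasoned that the ring would have to twist for the approach. It expected these costs to weigh on the barrier. The forecaster concluded that the transition state should come early. It reasoned that the second bond would complete in a subsequent phase, so it expected a path in two stages.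

Each of these points needs a number before it can be accepted, and a number needs defined terms. Those terms come first: the level is B3LYP-D3(BJ)/def2-SVP in the gas phase and the energies are given in electronic energy, unless something else is named; a barrier is counted from the complex of the two partners. For the progress of a bond, by bond order is meant the Wiberg bond order in the IAO basis, by charge the IAO charge.

How high is the pass between the complex and the product? The calculation gives a barrier of 16.6 kcal/mol in electronic energy above the complex of the two partners at B3LYP-D3(BJ)/def2-SVP in the gas phase. Beside it stands a barrier of 20.9 kcal/mol in electronic energy above the complex of the two partners at ωB97M-V/def2-TZVP//B3LYP-D3(BJ)/def2-SVP in the gas phase. On the height: the blind forecast of 25.0 kcal/mol for the barrier in electronic energy above the complex of the two partners at B3LYP-D3(BJ)/def2-SVP in the gas phase was 8.4 kcal/mol too high.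

Where does the transition state lie? The transition state comes at 28% of the stretch of the path in which the bonds change. What do the two forming bonds look like at that point? At 28% of the stretch of the path in which the bonds change the electronic energy at B3LYP-D3(BJ)/def2-SVP in the gas phase is 16.6 kcal/mol above the complex of the two partners, with C7-C8 at 2.57 Å (bond order 0.20), C6-O2 at 1.62 Å (0.59). As for the position of this saddle point, the blind forecast that the transition state would be early holds: judged by how far the bond changes have come, the transition state is early.

One point on the path cannot settle a sequence, so the next thing to ask is where each bond passes the middle of its change. C6-O2 reaches half of its change at 26% of the stretch of the path in which the bonds change, and C7-C8 reaches half of its change at 57% of that stretch. The blind forecast that C6-O2 would change before C7-C8 along the path holds: along the path C7-C8 lags behind C6-O2.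

What remains to inspect is the product end of the stretch. What do the same two bonds look like there? At 99% of the stretch of the path in which the bonds change the electronic energy at B3LYP-D3(BJ)/def2-SVP in the gas phase is 7.9 kcal/mol below the complex of the two partners, with C7-C8 at 1.66 Å (bond order 0.90), C6-O2 at 1.38 Å (1.00). How many stages does the whole path have? The blind forecast that the path would run in two stages does not hold: the path runs in one stage.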